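Bonds to make and break, as drawn in `[N-:1]=[N+:4]=[O:2].O=C(Oc1ccccc1)[CH:5]=[CH2:9]>>O=C(Oc1ccccc1)[C@@H:5]1[O:2][N:4]=[N:1][CH2:9]1`: O2-C5 and N1-C9 form, O2-N4 drops to a single bond, and C5-C9 drops to a single bond. The step drawn here, read from left to right, is a 1,3-dipolar cycloaddition of nitrous oxide to an alkene. Neither of those two old bonds disappears: each survives as a single bond in the product.

Start with the three-atom partner. It is an open chain, N1, N4 and O2, with N4 in the middle. N4 carries the formal positive charge and N1, at one end, carries the formal negative charge. O2, at the other end, is formally neutral and has a double bond to N4. N1 and N4 are joined by a double bond in the reactant and in the product alike. Nothing else is attached to this molecule: no hydrogen, no carbon.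

The other partner is phenyl acrylate. Its alkene is the double bond between C5 and C9. C5 bears one hydrogen and the carbonyl carbon of the ester group, and C9 is a methylene end with two hydrogens. The single-bonded oxygen of the ester links that carbonyl carbon to an unsubstituted phenyl ring. As drawn, O2 goes to C5, the carbon with the ester group, and N1 goes to C9, the methylene end.

New in the product is a neutral five-membered ring of C5, O2, N4, N1 and C9, with its one double bond between N4 and N1. C5 is now a stereocentre, bearing hydrogen, the ester group, O2 and C9.

Electronic energies in the gas phase, barriers from the separated molecules; both levels on geometries from B3LYP-D3(BJ)/def2-SVP. From B3LYP/def2-SVP to B3LYP-D3(BJ)/def2-SVP this step's barrier goes from 27.8 kcal/mol to 23.3 kcal/mol: by -4.5 kcal/mol. The 75 steps of its class computed alike show -5.7 kcal/mol in the median for that change, eight of ten between -6.5 kcal/mol and -4.7 kcal/mol: this step lies over the upper end of that span. For a next step of this class computed alike: add the class's median to the barrier at B3LYP/def2-SVP and allow for 1.0 kcal/mol: in eight of ten or more of these steps the sum lay that near the barrier at B3LYP-D3(BJ)/def2-SVP. This step's own sum, 22.1 kcal/mol, misses its barrier at B3LYP-D3(BJ)/def2-SVP by 1.2 kcal/mol: more than the allowance; with nothing added the two barriers lie 4.5 kcal/mol apart; this step is itself among the 75 steps counted.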